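`[CH:8]#[N+:7][O-:2].FC(F)[C:6](C1CC1)=[O:5]`

Take the ring of five atoms in which the bonds change, C8, N7, O2, C6 and O5, and read it off the drawing: `[CH:8]#[N+:7][O-:2].FC(F)[C:6](C1CC1)=[O:5]>>FC(F)[C@:6]1(C2CC2)[O:2][N:7]=[CH:8][O:5]1`.

What do you see on the left? C8 carries one hydrogen and a triple bond to N7, N7 bears the positive formal charge, and O2 bears the negative one. C6 carries the difluoromethyl group and the cyclopropyl group, and it is double-bonded to O5. Two bonds form: C8-O5 and O2-C6. O5-C6 drops to a single bond, and C8-N7 drops to a double bond.

The step drawn here, read from left to right, is a 1,3-dipolar cycloaddition of a nitrile oxide to a carbonyl group.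

How high is the barrier of this step? And when you quote the barrier, which number do you mean? Does the kind of energy move it? What do other levels make of the same geometries?

You need a convention to start from: the level is ωB97M-V/def2-TZVP//B3LYP-D3(BJ)/def2-SVP in the gas phase, the energies are given in electronic energy and a barrier is counted from the separated molecules, unless something else is named. Your starting point is then a barrier of 15.0 kcal/mol above the separated molecules, in electronic energy at ωB97M-V/def2-TZVP//B3LYP-D3(BJ)/def2-SVP in the gas phase.

Now go through the kinds of energy. Zero-point energy is the vibrational energy a molecule keeps even in its lowest state. Include it and you reach a barrier of 16.3 kcal/mol above the separated molecules, in electronic energy with zero-point energy at ωB97M-V/def2-TZVP//B3LYP-D3(BJ)/def2-SVP in the gas phase. Enthalpy brings a barrier of 15.2 kcal/mol above the separated molecules, in enthalpy at ωB97M-V/def2-TZVP//B3LYP-D3(BJ)/def2-SVP in the gas phase. Free energy opens with a barrier of 27.7 kcal/mol above the separated molecules, in free energy (harmonic, 1 atm) at ωB97M-V/def2-TZVP//B3LYP-D3(BJ)/def2-SVP in the gas phase. Treat the low modes after Grimme and you read a barrier of 27.9 kcal/mol above the separated molecules, in free energy (low modes after Grimme, 1 atm) at ωB97M-V/def2-TZVP//B3LYP-D3(BJ)/def2-SVP in the gas phase.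

What does the standard state do? The harmonic treatment now gives a barrier of 25.8 kcal/mol above the separated molecules, in free energy (harmonic, 1 M) at ωB97M-V/def2-TZVP//B3LYP-D3(BJ)/def2-SVP in the gas phase. The low-mode treatment gives a barrier of 26.0 kcal/mol above the separated molecules, in free energy (low modes after Grimme, 1 M) at ωB97M-V/def2-TZVP//B3LYP-D3(BJ)/def2-SVP in the gas phase.

Next, hold the structures still and change the level: on the geometries optimised at B3LYP-D3(BJ)/def2-SVP, the saddle point's and those of the minima on both sides, the barrier in electronic energy above the separated molecules in the gas phase comes to 12.6 kcal/mol at B3LYP-D3(BJ)/def2-SVP, 10.6 kcal/mol at B3LYP-D3(BJ)/6-31G(d), 17.3 kcal/mol at ωB97X-D/6-311+G(d,p), 18.7 kcal/mol at ωB97X-D/def2-TZVP and 15.0 kcal/mol at ωB97M-V/def2-TZVP.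

Keep the functional of the geometry and change only the basis: set against B3LYP-D3(BJ)/def2-SVP, B3LYP-D3(BJ)/6-31G(d)//B3LYP-D3(BJ)/def2-SVP lowers the barrier, counted from the separated molecules, by 2.0 kcal/mol; both barriers are in electronic energy in the gas phase. Now change the functional: set against B3LYP-D3(BJ)/def2-SVP, ωB97X-D/6-311+G(d,p)//B3LYP-D3(BJ)/def2-SVP raises the barrier, counted from the separated molecules, by 4.7 kcal/mol; both barriers are in electronic energy in the gas phase. Keep that functional and change the basis: set against B3LYP-D3(BJ)/def2-SVP, ωB97X-D/def2-TZVP//B3LYP-D3(BJ)/def2-SVP raises the barrier, counted from the separated molecules, by 6.1 kcal/mol; both barriers are in electronic energy in the gas phase.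

And the medium? The calculation offers three continuum models. In the first case, the barrier, counted from the separated molecules, rises by 1.7 kcal/mol on the way from the gas phase into a conductor-like polarizable continuum model of acetonitrile, at B3LYP-D3(BJ)/def2-SVP, in electronic energy. In the second, the barrier, counted from the separated molecules, moves by 0.9 kcal/mol on the way from the gas phase into a conductor-like polarizable continuum model of toluene, at B3LYP-D3(BJ)/def2-SVP, in electronic energy: the two values count as about the same. In the third, the barrier, counted from the separated molecules, rises by 1.2 kcal/mol on the way from the gas phase into the SMD (solvation model based on density) continuum model of toluene, at B3LYP-D3(BJ)/def2-SVP, in electronic energy.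

Where does the step lead? It leads to the closed ring of `FC(F)[C@@]1(C2CC2)OC=NO1`.

The calculation gives a -24.4 kcal/mol reaction energy between the minima at the two ends of the path, in electronic energy at B3LYP-D3(BJ)/def2-SVP in the gas phase.

The step shows a -32.3 kcal/mol reaction energy between the minima at the two ends of the path, in electronic energy at ωB97M-V/def2-TZVP//B3LYP-D3(BJ)/def2-SVP in the gas phase.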